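Look at which groups sit on the reacting atoms in this reaction: `CC(C)(C)[C:7](=[CH2:4])[CH-:8][N+:1]#[C:9]C>>CC(C)(C)[C:7]1=[CH:8][N:1]=[C:9](C)[CH2:4]1`. The step drawn here, read from left to right, is a 1,5-electrocyclisation of a C-vinyl nitrile ylide. Start at one end of the chain. C9 carries a methyl group and is joined by a triple bond to N1, which bears the formal positive charge. Next along is C8, a carbon with one hydrogen and the formal negative charge. What sits on C7? A tert-butyl group, and a double bond to C4, the methylene end of the chain. Where does the new bond go? It joins the two ends of the chain: C9-C4 forms. How many bonds form? One, and the drawing breaks none. The C7-C4 bond drops to a single bond, C8-C7 rises to a double bond, and the bond between C9 and N1 drops to a double bond. What is new in the product? A neutral ring of five atoms, in which C4 is a methylene link between C9 and C7. The two barriers told here count from the reactant at its lowest located minimum; in this class one molecule passes through the saddle point; all at B3LYP-D3(BJ)/def2-SVP in the gas phase, the geometries and harmonic frequencies too. At absolute zero the vibrations still hold energy, the zero-point energy; its change up to the saddle point corrects the electronic barrier. This step has an electronic barrier of 12.6 kcal/mol; with zero-point energy it stands at 12.3 kcal/mol: a correction of -0.3 kcal/mol. Counted over 73 of the class's steps, the correction has a median of -0.5 kcal/mol; the middle four fifths reach from -0.6 kcal/mol to -0.3 kcal/mol; the step told here lies at the upper end of that range. Taking 0.5 kcal/mol off the electronic barrier of each of these steps gave the one with zero-point energy to within 0.2 kcal/mol in at least four cases in five: the margin to keep. Here: 12.1 kcal/mol with the median correction, 12.3 kcal/mol by the calculation: 0.2 kcal/mol apart, inside the margin.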